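Study notes on one step, read from the drawing: `COC(=O)[C@:9]12C[C@H](C(N)=O)[C@H:4]([CH:6]=[CH:1]1)[O:3][C:5]2=O>>COC(=O)[C:9]1=[CH:1][CH:6]=[CH:4][C@@H](C(N)=O)C1.O=[C:5]=[O:3]`.

On seeing these structures the forecaster pictured the bridge made of C5 and O3 leaving as carbon dioxide.

As drawn, from left to right, this step is a retro-Diels-Alder loss of carbon dioxide from the bicyclic adduct of a 2-pyrone and an alkene.

The drawing itself comes next. C9 carries the ester group and is bonded to C1, to the lactone carbonyl carbon C5 and to a ring methylene. C4 carries O3 and stands next to the carbon with the carboxamide group. C1 and C6 share the ring double bond as drawn, and C6 is bonded to C4. So the carbocycle has six atoms, and C5 and O3 span it from C9 to C4. Two bonds break: C9-C5 and C4-O3. C5 keeps O3 and leaves as carbon dioxide, and O3-C5 rises to a double bond. In the ring, C9-C1 and C6-C4 rise to double bonds while C1-C6 drops to a single bond, which leaves `COC(=O)C1=CC=C[C@@H](C(N)=O)C1`.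

Now the reasoning from the structures alone. The forecaster expected the ester group to support developing radical or partial charge character at C9. It reasoned that a carbon-carbon bond to a carbonyl carbon should be well advanced at the transition state. The forecaster concluded that C9-C5 should be the longer of the two breaking bonds. The forecaster reasoned that the oxygen lone pairs would keep the carbon-oxygen bond partly bonded for longer, and it expected a clear stretch of a lesser degree. The forecaster argued that two bonds would have to stretch at once before much of the stabilisation from the diene was felt. It expected the conjugating ester to ease the climb compared with a bare system. The forecaster expected a central transition state, and it reasoned that the energy released would keep the saddle point from being late.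

Now the calculation. Unless something else is named, an energy here is an electronic energy at ωB97M-V/def2-TZVP on geometries from B3LYP-D3(BJ)/def2-SVP in the gas phase, and a barrier is counted from the reactant at its lowest located minimum. The climb comes out as a barrier in electronic energy above the reactant at its lowest located minimum at ωB97M-V/def2-TZVP//B3LYP-D3(BJ)/def2-SVP in the gas phase that comes to 36.7 kcal/mol. The blind forecast of 31.0 kcal/mol for the barrier in electronic energy above the reactant at its lowest located minimum at ωB97M-V/def2-TZVP//B3LYP-D3(BJ)/def2-SVP in the gas phase came out 5.7 kcal/mol too low. For the step from end to end, the calculation has a -6.3 kcal/mol reaction energy in electronic energy between the separate, relaxed molecules of the two sides at ωB97M-V/def2-TZVP//B3LYP-D3(BJ)/def2-SVP in the gas phase.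

Next comes the geometry of the saddle point, which has a single imaginary frequency of 540i cm-1. The carbon-carbon bond to the lactone carbonyl goes in with a C9-C5 distance of 1.54 Å at the reactant end of the path, and the optimised structure has a C9-C5 distance of 1.83 Å at the transition state. The forecast of 2.25 Å for C9-C5 came out 0.42 Å too long. The carbon-oxygen bond goes in with a C4-O3 distance of 1.45 Å at the reactant end of the path, and the saddle point has a C4-O3 distance of 2.12 Å at the transition state. The forecast of 2.05 Å for C4-O3 came out 0.07 Å too short, which counts as a hit. The forecast that C9-C5 would be the longer of the two breaking bonds does not hold.

Lengths are one measure of the bonds, and the electrons give another. The bond orders are of Wiberg's kind, in the IAO basis and the charges are IAO charges, at B3LYP-D3(BJ)/def2-SVP. The two breaking bonds appear as C9-C5 with a bond order of 0.55 at the transition state and C4-O3 with a bond order of 0.29. Around the ring, the same structure has C9-C1 with a bond order of 1.23, C6-C4 with a bond order of 1.40 and C1-C6 with a bond order of 1.48. The departing unit has O3-C5 with a bond order of 1.51. In the motion across the saddle, C9-C5 makes up 66% of the stretching of the two breaking bonds in the imaginary mode, and C4-O3 makes up 34% of the stretching of the two breaking bonds in the imaginary mode.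

How far have the bonds come? C9-C5 stands at 39% of its change in bond order at the transition state, and C4-O3 stands at 68% of its change in bond order. The path runs in one stage, and along the path C4-O3 changes before C9-C5. The forecast that the carbon-oxygen bond would stay partly bonded for longer does not hold. The two breaking bonds have made 54% of their change in bond order on average at the transition state, with a synchronicity of 0.73 at the transition state. The blind forecast that the transition state would be central holds: this is a central transition state.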